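How high is the barrier of this step, and how much does that number depend on the level of theory?

Two bonds have to be made in `[CH:4]#[N+:5][NH-:8].COC(OC)[CH:1]=[C:2](C)C>>COC(OC)[C@H:1]1[CH:4]=[N:5][NH:8][C:2]1(C)C`: C4-C1 and N8-C2. None is broken outright as drawn. Look at the left side. C4 is the carbon at the end of the triple bond to N5, and N8 is the nitrogen that carries a hydrogen and the negative charge. In the other molecule, C1 and C2 are joined by the double bond; C1 bears the carbon with two methoxy groups, and C2 bears two methyl groups. C4 joins C1 and N8 joins C2, so a five-membered ring of C1, C4, N5, N8 and C2 closes. C1-C2 drops to a single bond, and C4-N5, drawn as a triple bond on the left, is drawn as a double bond on the right.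

As drawn, from left to right, this step is a 1,3-dipolar cycloaddition of a nitrile imine to an alkene.

At the saddle point the reacting atoms form a ring of five atoms. The saddle point and the minima on both sides were optimised at B3LYP-D3(BJ)/def2-SVP; each other level below is a single point on those structures. Two things are open. How high does the saddle point stand above the separated molecules? And what does each of the other levels give for that same saddle point?

The setting, unless another is named: electronic energy, B3LYP-D3(BJ)/def2-SVP, the gas phase, with a barrier measured from the separated molecules.

Starting there, the calculation arrives at a barrier of 4.2 kcal/mol at B3LYP-D3(BJ)/def2-SVP in the gas phase, in electronic energy, above the separated molecules. The step itself has a -62.9 kcal/mol reaction energy at B3LYP-D3(BJ)/def2-SVP in the gas phase, in electronic energy, between the separate, relaxed molecules of the two sides.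

Take the other levels in turn, beginning with those that share the basis set of the optimisation. The list opens with a barrier of 11.8 kcal/mol at B3LYP/def2-SVP//B3LYP-D3(BJ)/def2-SVP in the gas phase, in electronic energy, above the separated molecules. Beside it stands a -55.1 kcal/mol reaction energy at B3LYP/def2-SVP//B3LYP-D3(BJ)/def2-SVP in the gas phase, in electronic energy, between the separate, relaxed molecules of the two sides. At B3LYP-D3(BJ)/def2-SVP, in electronic energy, the D3(BJ) dispersion term lowers the barrier, counted from the separated molecules, by 7.6 kcal/mol.

Next comes a barrier of 4.1 kcal/mol at PBE0-D3(BJ)/def2-SVP//B3LYP-D3(BJ)/def2-SVP in the gas phase, in electronic energy, above the separated molecules. With it goes a -71.8 kcal/mol reaction energy at PBE0-D3(BJ)/def2-SVP//B3LYP-D3(BJ)/def2-SVP in the gas phase, in electronic energy, between the separate, relaxed molecules of the two sides. In electronic energy in the gas phase, the change from B3LYP-D3(BJ)/def2-SVP to PBE0-D3(BJ)/def2-SVP//B3LYP-D3(BJ)/def2-SVP moves the barrier, counted from the separated molecules, by 0.1 kcal/mol: the two values count as about the same.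

A different basis set enters now, and with it a barrier of 6.5 kcal/mol at PBE0-D3(BJ)/def2-TZVP//B3LYP-D3(BJ)/def2-SVP in the gas phase, in electronic energy, above the separated molecules. Paired with it is a -66.5 kcal/mol reaction energy at PBE0-D3(BJ)/def2-TZVP//B3LYP-D3(BJ)/def2-SVP in the gas phase, in electronic energy, between the separate, relaxed molecules of the two sides. In electronic energy in the gas phase, the change from B3LYP-D3(BJ)/def2-SVP to PBE0-D3(BJ)/def2-TZVP//B3LYP-D3(BJ)/def2-SVP raises the barrier, counted from the separated molecules, by 2.3 kcal/mol.

One level remains, with a functional and a basis set of its own, and there the calculation has a barrier of 7.6 kcal/mol at ωB97X-D/6-311+G(d,p)//B3LYP-D3(BJ)/def2-SVP in the gas phase, in electronic energy, above the separated molecules. The step there carries a -68.7 kcal/mol reaction energy at ωB97X-D/6-311+G(d,p)//B3LYP-D3(BJ)/def2-SVP in the gas phase, in electronic energy, between the separate, relaxed molecules of the two sides. In electronic energy in the gas phase, the change from B3LYP-D3(BJ)/def2-SVP to ωB97X-D/6-311+G(d,p)//B3LYP-D3(BJ)/def2-SVP raises the barrier, counted from the separated molecules, by 3.4 kcal/mol.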